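`C[N+:2](C)([O-:8])[CH2:1][C:4]#[C:9]C1CCCC1>>C[N:2](C)[O:8][C:9](C1CCCC1)=[C:4]=[CH2:1]`

`COc1cccc([C:9]#[C:4][CH2:1][N+:2](C)(C)[O-:8])c1>>COc1cccc([C:9](=[C:4]=[CH2:1])[O:8][N:2](C)C)c1`

Taken from left to right as drawn, each of the two reactions is a [2,3] shift of propargylamine N-oxides to O-allenyl hydroxylamines.

The two reactions differ in one group: the cyclopentyl member has a cyclopentyl group where the 3-methoxyphenyl member has a 3-methoxyphenyl group. The cyclopentyl group is a saturated ring of five carbons; the 3-methoxyphenyl group is a benzene ring of six carbons with a methoxy group meta to the ring carbon that links it to the chain. On the left-hand side of each reaction, N2 bears a positive formal charge, two methyl groups, O8 and C1, and O8 bears a negative formal charge. C1 is a methylene carbon bonded to C4, and C4 is joined to C9 by a triple bond. On the right-hand side, both formal charges are gone, and C1, C4 and C9 make up an allene unit, with C1 as its terminal methylene carbon. The right-hand side has the C9-O8 bond, which the left-hand side lacks, and the C1-N2 bond is gone. C4-C1 rises to a double bond, and C9-C4, triple on the left-hand side, is a double bond on the right-hand side. In both members, and on both sides, the changed group is bonded directly to C9, an atom whose bonds change: it is one end of the new bond to O8.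

Right-hand side less left-hand side, taken between the reactant and the product, each at its lowest located minimum: that is either member's reaction energy; reactants and products keep the structures optimised at B3LYP-D3(BJ)/def2-SVP, at whichever level their energy is computed; gas phase and electronic energy are common to the four reaction energies; which member has the lower, that is the more negative, reaction energy is said only for differences above 1.0 kcal/mol. At B3LYP/def2-SVP, -20.7 kcal/mol is computed as the reaction energy of the cyclopentyl member, -19.4 kcal/mol as that of the 3-methoxyphenyl member, so that the cyclopentyl member lies 1.3 kcal/mol lower. The reaction energies at B3LYP-D3(BJ)/def2-SVP are -19.8 kcal/mol (the cyclopentyl member) and -19.0 kcal/mol (the 3-methoxyphenyl member), 0.8 kcal/mol from each other: no lower member is named. The difference, the 3-methoxyphenyl member's reaction energy less the cyclopentyl member's, is what a formal exchange would cost or give: the 3-methoxyphenyl member's reaction forwards together with the cyclopentyl member's backwards. The cyclopentyl member's reaction energy shifts by +0.9 kcal/mol between B3LYP/def2-SVP and B3LYP-D3(BJ)/def2-SVP; the 3-methoxyphenyl member's shifts by +0.4 kcal/mol; with its sign, the difference is +1.3 kcal/mol before and +0.8 kcal/mol after the change, 0.5 kcal/mol apart. For this class the count runs over 46 pairs, which draw on 36 reactions: one reaction energy shifts by 2.6 kcal/mol and a pair's difference by 0.3 kcal/mol (median sizes); in eight pairs out of ten the difference changes by 0.5 kcal/mol at most; for the 27 pairs that can be ranked at B3LYP/def2-SVP, the ranking at B3LYP-D3(BJ)/def2-SVP is the same in 25, reversed in none and too close to call in 2; this pair is one of the pairs counted for the class. If a pair is a new one of this class, the difference at B3LYP/def2-SVP serves as the estimate at B3LYP-D3(BJ)/def2-SVP, to within 0.5 kcal/mol eight times out of ten; the ranking is kept in 25 of 27 ranked pairs; single reaction energies are shifted at least twice as much, 2.6 kcal/mol against 0.3 kcal/mol in the median; the counts compare one setting with the other and give no verdict on either level. Carried over unchanged, this pair's difference would be off by 0.5 kcal/mol, within the 0.5 kcal/mol allowed; at B3LYP/def2-SVP the lower reaction energy belongs to the cyclopentyl member; at B3LYP-D3(BJ)/def2-SVP the call is too close.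

How often such an estimate holds was counted on some computed cases of the class; for further cases it may hold less often.

B3LYP-D3(BJ)/def2-SVP puts the reaction energies too low: on the same geometries ωB97M-V/def2-TZVP gives -13.4 kcal/mol for the cyclopentyl member and -12.9 kcal/mol for the 3-methoxyphenyl member.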